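Look at the step as drawn, `CC(=O)OC[C:9](=[CH2:2])[CH-:6][N+:7](C)=[CH2:4]>>CC(=O)OC[C:9]1=[CH:6][N:7](C)[CH2:4][CH2:2]1`, and begin with what sits on the reacting atoms. Take the open chain of five atoms from one end to the other: C2, C9, C6, N7, C4. What does each of them carry? C2 is a methylene end, double-bonded to C9. C9 has no hydrogen; besides C2 and C6 it bears a methylene group joined through oxygen to an acetyl group, so an acetoxymethyl group sits directly on that carbon. C6 carries one hydrogen and a formal negative charge. N7 carries a methyl group and a formal positive charge. C4 is the other methylene end, double-bonded to N7. Both ends of the chain are therefore methylene carbons with nothing on them but hydrogen. The acetoxymethyl group stands next to C2, and the methyl group stands next to C4.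

As drawn, from left to right, this step is a 1,5-electrocyclisation of a C-vinyl azomethine ylide.

What has to happen between the two sides? Compare the drawings bond by bond. C4-C2 forms, and it joins the two methylene ends. C6-C9 rises to a double bond. N7-C4 drops to a single bond. C9-C2 drops to a single bond. How many bonds break as drawn? None: no atom leaves, and two double bonds of the reactant are single bonds in the product.

And what does the product look like? The molecule `CC(=O)OC[C:9]1=[CH:6][N:7](C)[CH2:4][CH2:2]1` is neutral, and it has a five-membered ring of four carbons and one nitrogen. The formal charges of the reactant are gone. N7 still bears its methyl group and is bonded to C4 and C6. C6 keeps its one hydrogen and is double-bonded to C9, which still bears the acetoxymethyl group. C2 and C4 are two neighbouring methylene groups of the ring, each with its two hydrogens. The acetate ester is drawn the same on both sides.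

Energies are electronic, at B3LYP-D3(BJ)/def2-SVP in the gas phase, counted from the minimum at the reactant end of the path; how far a bond has come means the share made of its change in Wiberg bond order between the path's two ends. The step has a barrier of 10.3 kcal/mol and a reaction energy of -39.1 kcal/mol. The saddle point has C4-C2 at 2.47 Å (bond order 0.44). The 95 steps of its class, computed alike, have a median of 31% for how far the forming bond has come at the saddle point, and eight of ten lie between 30% and 33%; here it is 33%: this step lies at the upper edge of that span, within a point of its end. Of these steps the half with a reaction energy of -40.9 kcal/mol or under has its saddle points at a median of 31%, the other half at 32%: within a point of each other: in this class the two halves do not part; this step is of the less downhill half. Its class beside two others computed alike, in the order of their median reaction energies; each gives that median and the median of how far the bonds have come at the saddle points: this step's class, 95 steps: -40.9 kcal/mol, 31%; a 1,3-dipolar cycloaddition of a nitrile oxide to an alkene, 1,479 steps: -34.6 kcal/mol, 26%; a Cope rearrangement, 509 steps: -2.0 kcal/mol, 49%. On a next step of this step's class allow for 2 points to either side of the class's median: eight of ten or more of its steps lie within that. At the more reliable ωB97M-V/def2-TZVP the median reaction energy for the 1,3-dipolar cycloaddition of a nitrile oxide to an alkene would be about -45 kcal/mol in place of -34.6 kcal/mol.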